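`C1COC([C:9](=[CH2:2])/[CH:1]=[CH:8]\[CH:6]=[CH:10]/[CH3:4])O1`

Let us start with what is drawn on the board. C4 is a methyl carbon on the end of the chain, bonded to C10, and H4 is one of its hydrogens. C2 is a methylene end, double-bonded to C9. C9 also carries the ring acetal carbon. That ring has five members, two of them oxygen. Here is the reaction:

`C1COC([C:9](=[CH2:2])/[CH:1]=[CH:8]\[CH:6]=[CH:10]/[CH3:4])O1>>C1COC(/[C:9]([CH3:2])=[CH:1]/[CH:8]=[CH:6]\[CH:10]=[CH2:4])O1`

The step drawn here, read from left to right, is a [1,7]-sigmatropic hydrogen shift.

We can follow the bonds along the chain. H4-C2 forms and H4-C4 breaks. C4-C10, C6-C8 and C1-C9 each rise to a double bond, while C10-C6, C8-C1 and C9-C2 each drop to a single bond.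

How high should the barrier be, judging from the structures alone? The forecaster reasoned that the hydrogen would be partly transferred between two carbons at the saddle point. The forecaster reasoned that the triene would give up part of its conjugation there. The forecaster argued that a chain of this length should reach its saddle point more easily than a shorter one. It judged that the ring on C9 should change the barrier marginally.

And where should the step end? One would expect the trisubstituted alkene at C9 to offset the lost branched terminal alkene. The forecaster reasoned that both sides would stay conjugated. The forecaster expected a slightly downhill step.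

Now we agree on our terms: barriers are counted from the reactant at its lowest located minimum; unless something else is named they are given in electronic energy, in the gas phase, at ωB97M-V/def2-TZVP//B3LYP-D3(BJ)/def2-SVP. On that footing the calculation finds a 25.5 kcal/mol barrier in electronic energy above the reactant at its lowest located minimum at ωB97M-V/def2-TZVP//B3LYP-D3(BJ)/def2-SVP in the gas phase. The blind forecast of 24.0 kcal/mol for the barrier in electronic energy above the reactant at its lowest located minimum at ωB97M-V/def2-TZVP//B3LYP-D3(BJ)/def2-SVP in the gas phase was 1.5 kcal/mol too low, which counts as a hit.

Next we walk through the kinds of energy for this one saddle point. With zero-point energy in place, we write down a 22.9 kcal/mol barrier in electronic energy with zero-point energy above the reactant at its lowest located minimum at ωB97M-V/def2-TZVP//B3LYP-D3(BJ)/def2-SVP in the gas phase.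

The enthalpy of activation is the heat content of the saddle point minus that of the reactant, with zero-point and thermal terms included.

For this step we have a 22.0 kcal/mol barrier in enthalpy above the reactant at its lowest located minimum at ωB97M-V/def2-TZVP//B3LYP-D3(BJ)/def2-SVP in the gas phase. Next on the board comes a 24.2 kcal/mol barrier in free energy (harmonic, 1 atm) above the reactant at its lowest located minimum at ωB97M-V/def2-TZVP//B3LYP-D3(BJ)/def2-SVP in the gas phase. Beside it we put a 24.0 kcal/mol barrier in free energy (low modes after Grimme, 1 atm) above the reactant at its lowest located minimum at ωB97M-V/def2-TZVP//B3LYP-D3(BJ)/def2-SVP in the gas phase. Turning to the standard state, we note a 24.2 kcal/mol barrier in free energy (harmonic, 1 M) above the reactant at its lowest located minimum at ωB97M-V/def2-TZVP//B3LYP-D3(BJ)/def2-SVP in the gas phase. The last barrier entry is a 24.0 kcal/mol barrier in free energy (low modes after Grimme, 1 M) above the reactant at its lowest located minimum at ωB97M-V/def2-TZVP//B3LYP-D3(BJ)/def2-SVP in the gas phase.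

That leaves the destination of the step. We write a reaction energy in electronic energy between the minima at the two ends of the path at ωB97M-V/def2-TZVP//B3LYP-D3(BJ)/def2-SVP in the gas phase that comes to -0.2 kcal/mol. We also have a reaction energy in electronic energy between the minima at the two ends of the path at B3LYP-D3(BJ)/def2-SVP in the gas phase that comes to -0.5 kcal/mol. The board then carries a reaction energy in electronic energy between the separate, relaxed molecules of the two sides at ωB97M-V/def2-TZVP//B3LYP-D3(BJ)/def2-SVP in the gas phase that comes to -4.5 kcal/mol. The blind forecast of -1.5 kcal/mol for the reaction energy in electronic energy between the separate, relaxed molecules of the two sides at ωB97M-V/def2-TZVP//B3LYP-D3(BJ)/def2-SVP in the gas phase was 3.0 kcal/mol too high.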